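What sits on the reacting atoms? One partner, `C[N-:4][N+:1]#[C:9]C(F)(F)F`, offers a chain of three atoms: C9 carries a trifluoromethyl group, N4 carries a methyl group and a negative formal charge, and N1 stands between them with a positive formal charge. The other partner, `COC[C:6](C)=[CH2:5]`, has the double bond C6-C5. C5 is a bare methylene end, while C6 carries a methyl group and a methoxymethyl group.

Which bonds can form? Each end of the chain can meet either end of the double bond, and that gives a fork with two branches. In the substituted carbon at carbon path, drawn as `C[N-:4][N+:1]#[C:9]C(F)(F)F.COC[C:6](C)=[CH2:5]>>COC[C@@:6]1(C)[C:9](C(F)(F)F)=[N:1][N:4](C)[CH2:5]1`, C9-C6 forms and N4-C5 forms. In the substituted carbon at nitrogen path, drawn as `C[N-:4][N+:1]#[C:9]C(F)(F)F.COC[C:6](C)=[CH2:5]>>COC[C@:6]1(C)[N:4](C)[N:1]=[C:9](C(F)(F)F)[CH2:5]1`, C9-C5 forms and N4-C6 forms. Each way, C6-C5 drops to a single bond, N1-C9 drops from a triple to a double bond, and a five-membered ring closes. The products are `COC[C@:6]1(C)[CH2:5][N:4](C)[N:1]=[C:9]1C(F)(F)F` and `COC[C@@:6]1(C)[CH2:5][C:9](C(F)(F)F)=[N:1][N:4]1C`. They differ in what stands next to what: C6, with its two groups, is bonded to C9 in one ring and to N4 in the other.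

Which pairing should come more readily? The forecaster reasoned that the two groups on C6 would make the alkene mildly electron-rich. It reasoned that the trifluoromethyl group would make C9 electron-poor. The main orbital interaction should then run from the filled orbital of the alkene to the empty orbital of the other partner. The filled orbital was thought to have its larger lobe on C5, and the empty orbital was thought to have its larger lobe on C9. The forecaster expected that C9 would pair with C5 and N4 with C6. The forecaster thought that the trifluoromethyl group would be forced against the two groups on C6 if C9 and C6 bonded, and that the methyl group on N4 would tolerate that carbon more easily. The forecaster expected that the substituted carbon at nitrogen path would have the lower barrier, and that the gap would be moderate.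

Unless the sentence names something else, read every energy as electronic energy at ωB97M-V/def2-TZVP on geometries from B3LYP-D3(BJ)/def2-SVP in the gas phase and every barrier as measured from the separated molecules. On the order of the two barriers, the blind forecast that the substituted carbon at nitrogen path would have the lower barrier holds: the barrier in electronic energy above the separated molecules at ωB97M-V/def2-TZVP//B3LYP-D3(BJ)/def2-SVP in the gas phase on the substituted carbon at carbon path, 8.6 kcal/mol, is higher than that on the substituted carbon at nitrogen path, 6.4 kcal/mol. The blind forecast of 3.0 kcal/mol for the gap by which the substituted carbon at nitrogen path would lie below the other, both barriers taken in electronic energy above the separated molecules at ωB97M-V/def2-TZVP//B3LYP-D3(BJ)/def2-SVP in the gas phase, came out 0.8 kcal/mol too large, which counts as a hit.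

What does this mean for the fork? The substituted carbon at nitrogen path is favoured over the substituted carbon at carbon path, of the paths computed. In the calculation, the barrier in electronic energy above the separated molecules at ωB97M-V/def2-TZVP//B3LYP-D3(BJ)/def2-SVP in the gas phase of the substituted carbon at nitrogen path lies 2.2 kcal/mol below that of the substituted carbon at carbon path.

How far have the new bonds come at each transition state? Bond orders are Wiberg bond orders in the IAO basis and charges are IAO charges, at B3LYP-D3(BJ)/def2-SVP. For the pairing of C9 with C6, C9-C6 stands at 24% of its change in bond order at the transition state of the substituted carbon at carbon path, and N4-C5 stands at 21% of its change in bond order. For the pairing of C9 with C5, C9-C5 stands at 23% of its change in bond order at the transition state of the substituted carbon at nitrogen path, and N4-C6 stands at 16% of its change in bond order. The transition state is early in both paths.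

What do the charges on the reacting atoms show at these two saddle points? The charge on C9 at the transition state of the substituted carbon at carbon path, -0.09 e, and that at the transition state of the substituted carbon at nitrogen path, -0.07 e, are about the same. At the other end of the chain, the charge on N4 at the transition state of the substituted carbon at nitrogen path, -0.19 e, is more negative than that at the transition state of the substituted carbon at carbon path, -0.16 e. Across the double bond, the optimised structure of one path has C5 with a charge of -0.29 e at the transition state of the substituted carbon at carbon path beside C6 with a charge of 0.01 e. The rival structure has C5 with a charge of -0.31 e at the transition state of the substituted carbon at nitrogen path beside C6 with a charge of 0.03 e.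

What of the two rings themselves? In the calculation, the reaction energy in electronic energy between the separate, relaxed molecules of the two sides at ωB97M-V/def2-TZVP//B3LYP-D3(BJ)/def2-SVP in the gas phase on the substituted carbon at carbon path, -74.1 kcal/mol, is higher than that on the substituted carbon at nitrogen path, -75.5 kcal/mol.

One further pair of computed barriers remains. The barrier in electronic energy above the separated molecules at B3LYP-D3(BJ)/def2-SVP in the gas phase on the substituted carbon at nitrogen path, 1.3 kcal/mol, is lower than that on the substituted carbon at carbon path, 3.0 kcal/mol.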